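`C/[C:4](O)=[C:7](\N)[C:6](O)=[O:3]`

The bonds to be made and changed run among four labelled atoms, C4, C7, C6 and O3, in this reaction: `C/[C:4](O)=[C:7](\N)[C:6](O)=[O:3]>>C[C:4]1(O)[O:3][C:6](O)=[C:7]1N`. The steps of one class all share one pattern of changing bonds between the same elements; in this step a carbon-oxygen bond forms, a carbon-carbon single bond becomes a double bond, a carbon-carbon double bond becomes a single bond and a carbon-oxygen double bond becomes a single bond; the members are steps that start from one molecule, taken from a public data set and computed anew. Of a structure only the changing bonds, and which of them have an atom in common, decide on membership; 9 non-hydrogen atoms is the largest member's size. The reactant is a carboxylic acid whose carboxyl carbon, C6, is attached to a carbon-carbon double bond, C7-C4. C6 holds the acid's hydroxyl group and its carbonyl oxygen, O3. C7 carries an amino group as well as C6. C4, at the other end of the double bond, carries a methyl group and a hydroxyl group, which makes that end an enol carbon. The carbonyl oxygen O3 has to reach across to C4, and the new bond C4-O3 forms there. C7-C4 drops to a single bond, C6-C7 rises to a double bond, and C6-O3 drops to a single bond. The product is a four-membered ring with one oxygen in it. C4 is now a saturated ring carbon bearing the methyl group, the hydroxyl group and O3, while O3 is an ether-type ring oxygen. C6 bears its hydroxyl group, and C7 its amino group. Counted from the minimum at the reactant end of the path: electronic energies, gas phase, geometries from B3LYP-D3(BJ)/def2-SVP throughout. -3.7 kcal/mol: by so much this step's barrier moves from B3LYP-D3(BJ)/def2-SVP, 59.0 kcal/mol, to ωB97M-V/def2-TZVP, 55.3 kcal/mol. In its class, 123 steps computed alike, the same change comes to -2.1 kcal/mol in the median and to between -4.3 kcal/mol and -0.6 kcal/mol in eight of ten: this step lies inside that span. The class's median move, -2.1 kcal/mol, is smaller than the allowance, so it is the allowance that counts; what carries over to a next step computed alike is the barrier at B3LYP-D3(BJ)/def2-SVP plus the class's median, with an allowance of 2.2 kcal/mol, as an estimate of the barrier at ωB97M-V/def2-TZVP: it held in eight of ten or more of these steps. If nothing is added, this step's barrier at B3LYP-D3(BJ)/def2-SVP is 3.7 kcal/mol off the one at ωB97M-V/def2-TZVP; the sum with the median, 56.9 kcal/mol, is 1.6 kcal/mol off, within the allowance. This step is one of the 123 steps counted.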